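`C[CH2:9][NH:3]/[N:7]=[N:5]/N`

Look first at what sits around the reacting atoms. N3 carries one hydrogen and an ethyl group, attached through its methylene carbon C9. N3 is also joined to N7, and N7 has a double bond to N5, which ends the chain with an amino group. Written out, the step is `C[CH2:9][NH:3]/[N:7]=[N:5]/N>>C[CH2:9][N:7]([N:5]=[NH2+])[NH-:3]`. Which bonds must change? C9-N7 forms and C9-N3 breaks, so the ethyl group moves from one nitrogen to its neighbour. N7-N5 drops to a single bond. On the right you can read a negative formal charge on N3 and a positive one on the terminal nitrogen, now double-bonded to N5.

What would you predict from the structures alone, with no calculation to hand? The forecaster pictured C9 bridging N3 and N7 at once. It reasoned that such a migration should be intrinsically difficult, since N7 would be a poor nucleophile toward a saturated carbon and N3 would be a poor leaving group. It argued that the product would lie uphill as a separated charge pair, so the transition state should be late and should resemble it. It expected the breaking and forming bonds to change together, and it expected a single concerted stage with no plateau.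

Now walk along the path. The level is B3LYP-D3(BJ)/def2-SVP in the gas phase and the energies are given in electronic energy, unless something else is named; a barrier is counted from the minimum at the reactant end of the path. By bond order is meant the Wiberg bond order in the IAO basis, by charge the IAO charge. Keep your eye on C9, N3 and N7. 26% into the stretch of the path in which the bonds change, the electronic energy at B3LYP-D3(BJ)/def2-SVP in the gas phase stands at 55.0 kcal/mol above the minimum at the reactant end of the path; C9-N7 is 2.10 Å long (bond order 0.06), C9-N3 is 1.89 Å long (0.79). Where does the transition state lie? The transition state lies at 56% of the stretch of the path in which the bonds change. Stay with C9-N7 and C9-N3 at that saddle point. 56% into the stretch of the path in which the bonds change, the electronic energy at B3LYP-D3(BJ)/def2-SVP in the gas phase stands at 79.9 kcal/mol above the minimum at the reactant end of the path; C9-N7 is 1.94 Å long (bond order 0.39), C9-N3 is 2.10 Å long (0.38). The point at 56% of that stretch is not the path's end: its energy stands 57.6 kcal/mol above the minimum at the product end of the path. The calculation gives a 22.3 kcal/mol reaction energy in electronic energy between the minima at the two ends of the path at B3LYP-D3(BJ)/def2-SVP in the gas phase.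

How high is the barrier? The calculation finds a 79.9 kcal/mol barrier in electronic energy above the minimum at the reactant end of the path at B3LYP-D3(BJ)/def2-SVP in the gas phase. Beside it stands an 80.3 kcal/mol barrier in electronic energy above the minimum at the reactant end of the path at ωB97M-V/def2-TZVP//B3LYP-D3(BJ)/def2-SVP in the gas phase. On that height, the blind forecast of 55.0 kcal/mol for the barrier in electronic energy above the minimum at the reactant end of the path at B3LYP-D3(BJ)/def2-SVP in the gas phase came out 24.9 kcal/mol too low. Now the saddle point's place on the path. The blind forecast that the transition state would be late does not hold: judged by how far the bond changes have come, the transition state is central. What of the sequence of C9-N3 and C9-N7? The forecast that the two bonds would change together along the path is one that the numbers lean against: they put the breaking of C9-N3 ahead of the forming of C9-N7, though not by enough on every measure for a firm call. Last, the shape of the path. The forecast that the path would run in one stage holds: the path has a single stage.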